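On seeing the structures, the forecaster thought of a cycloaddition closing a four-membered ring. Look at what it had in front of it, and you can follow the thought yourself. Here partner A is `CO[C:5](C)=[C:7]=O`, which bears C5 and C7, and partner B is `CCOC[CH:8]=[O:2]`, which bears O2 and C8. C5 carries a methyl group and a methoxy group and is double-bonded to C7, which also holds a doubly bonded oxygen. C8 is the aldehyde carbon, double-bonded to O2 and joined to an ethoxymethyl group. Two new bonds form, C5-C8 and C7-O2, while C5-C7 and C8-O2 each drop to a single bond.

Which of the new bonds should come along more readily? The forecaster reasoned that C7 would be the electrophilic site and that O2 would be the natural nucleophile. So C7-O2 should be nearly made at the transition state, and C5-C8 should have barely begun. The forecaster concluded that averaging over both bonds would put the transition state midway between reactants and product. And what of the height of the climb? The methoxy group on C5 should temper the pull of C7 toward O2. The ethoxymethyl group on C8 should do little to activate the carbonyl. With no Lewis acid to pull charge onto O2, the forecaster judged that the climb would get no help, and the cost of organizing two molecules should come on top, even from the preformed complex.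

Now you can follow the calculation, one question at a time. What kind of path does it give? Along the path the bonds change in one stage, and the saddle point carries a single imaginary frequency of 359i cm-1. What moves in that mode? C7-O2 makes up 81% of the stretching of the two forming bonds in the imaginary mode, and C5-C8 makes up 19% of the stretching of the two forming bonds in the imaginary mode.

Take the lengths next, starting from the finished ring, which has C5-C8 at 1.57 Å at the product end of the path. Back at the saddle point, the calculation has C5-C8 at 2.51 Å at the transition state. The forecast of 2.30 Å for C5-C8 is 0.21 Å shorter than the calculated value. The finished ring also has C7-O2 at 1.37 Å at the product end of the path, and the optimised saddle point has C7-O2 at 1.86 Å at the transition state. The forecast of 1.75 Å for C7-O2 is 0.11 Å shorter than the calculated value and counts as a hit.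

How far have the bonds come? Charges are IAO charges and bond orders are Wiberg bond orders in the IAO basis, at B3LYP-D3(BJ)/def2-SVP. The two forming bonds appear as C5-C8 with a bond order of 0.19 at the transition state and C7-O2 with a bond order of 0.38. The other two bonds of the step appear as C5-C7 with a bond order of 1.36 and C8-O2 with a bond order of 1.50. C5-C8 has made 20% of its change in bond order, and C7-O2 has made 35% of its change in bond order. On average the two forming bonds stand at 28% of their change in bond order, with a synchronicity of 0.73 at the transition state. On the place of the saddle point along the path, the blind forecast that the transition state would be central does not hold: the saddle point is early.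

Which pairing of frontier orbitals stands closer? The gap from the HOMO of partner A to the LUMO of partner B at B3LYP-D3(BJ)/def2-SVP, 4.5 eV, is smaller than the gap from the HOMO of partner B to the LUMO of partner A at B3LYP-D3(BJ)/def2-SVP, 5.4 eV.

Now the energies. The level is B3LYP-D3(BJ)/def2-TZVP//B3LYP-D3(BJ)/def2-SVP in the gas phase and the energies are given in free energy (harmonic, 1 M), unless something else is named; a barrier is counted from the complex of the two partners. For the two partners at the saddle point, the electronic distortion energy of partner A at B3LYP-D3(BJ)/def2-SVP in the gas phase, 17.4 kcal/mol, is larger than that of partner B, 5.1 kcal/mol. The calculation also has an electronic interaction energy of -12.7 kcal/mol between the two distorted partners at the transition state at B3LYP-D3(BJ)/def2-SVP in the gas phase. Over the whole step, the calculation has a reaction energy in free energy (harmonic, 1 M) between the minima at the two ends of the path at B3LYP-D3(BJ)/def2-TZVP//B3LYP-D3(BJ)/def2-SVP in the gas phase that comes to -22.1 kcal/mol. And how high is the climb from the complex? Keeping the structures of the saddle point and of the minima on both sides as B3LYP-D3(BJ)/def2-SVP gave them, the barrier in free energy (harmonic, 1 M) above the complex of the two partners in the gas phase is 20.6 kcal/mol at B3LYP-D3(BJ)/def2-SVP, 25.8 kcal/mol at M06-2X/6-311+G(d,p), 23.4 kcal/mol at M06-2X/6-31G(d), 25.5 kcal/mol at ωB97X-D/def2-TZVP and 22.3 kcal/mol at B3LYP-D3(BJ)/def2-TZVP. The blind forecast of 33.0 kcal/mol for the barrier in free energy (harmonic, 1 M) above the complex of the two partners at B3LYP-D3(BJ)/def2-TZVP//B3LYP-D3(BJ)/def2-SVP in the gas phase lies 10.7 kcal/mol over the calculated value. For steps of this kind the more reliable ωB97M-V/def2-TZVP puts the reaction energy about 7 kcal/mol lower than B3LYP-D3(BJ)/def2-TZVP does, which would make it about -29 kcal/mol in free energy for this step.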